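Bonds to make and break, read from the drawing: `C[c:8]1[cH:1][cH:6]c(=O)o[cH:3]1.c1ccc([C:5]#[CH:2])nc1>>C[C:8]1=[CH:1][C@H:6]2C(=O)O[C@@H:3]1[C:5](c1ccccn1)=[CH:2]2`. As drawn, from left to right, this step is a Diels-Alder reaction of a 2-pyrone with an alkyne. Two bonds form, C6-C2 and C3-C5, and no bond breaks outright. The other four changes are changes of order. C1-C8 rises to a double bond. C6-C1 drops to a single bond, and so does C8-C3. C2-C5 drops from a triple to a double bond.

The pyrone `C[c:8]1[cH:1][cH:6]c(=O)o[cH:3]1` is a six-membered ring of five carbons and one oxygen. Going round it: C3 carries a hydrogen and is bonded to the ring oxygen; that oxygen continues to the carbonyl carbon, which is bonded to C6; C6 and C1 each carry a hydrogen; C8 carries the methyl group and closes the ring back to C3. Drawn with alternating bonds, the ring has its carbon-carbon double bonds at C3-C8 and C1-C6, so C3 and C6 are the two ends of a four-carbon stretch. The alkyne `[CH:2]#[C:5]c1ccccn1` is terminal: C2 carries a hydrogen, and C5 carries a pyridine ring, attached through the ring carbon next to its nitrogen. The pairing as drawn joins C5 to C3, the carbon beside the ring oxygen, and C2 to C6, the carbon beside the carbonyl carbon.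

New in the product `C[C:8]1=[CH:1][C@@H:6]2[CH:2]=[C:5](c3ccccn3)[C@H:3]1OC2=O` is a carbocycle running through C3, C8, C1, C6, C2 and C5, with the ester group now a bridge between C6 and C3. C3 and C6 are now saturated stereocentres, each bearing one hydrogen, and C5 bears the pyridine ring on the new alkene.

Barriers from the separated molecules, in electronic energy, in the gas phase, on geometries optimised at B3LYP-D3(BJ)/def2-SVP. 14.7 kcal/mol at B3LYP-D3(BJ)/def2-SVP, 18.8 kcal/mol at B3LYP-D3(BJ)/def2-TZVP: this step's barrier moves by +4.1 kcal/mol between the two. In its class, 77 steps computed alike, the same change comes to +3.7 kcal/mol in the median and to between +3.1 kcal/mol and +4.6 kcal/mol in eight of ten: this step lies inside that span. Add the class's median to a barrier at B3LYP-D3(BJ)/def2-SVP: in eight of ten or more of these steps the sum lay within 0.9 kcal/mol of the barrier at B3LYP-D3(BJ)/def2-TZVP; on a next step of the class allow for as much. This step's own sum, 18.4 kcal/mol, misses its barrier at B3LYP-D3(BJ)/def2-TZVP by 0.4 kcal/mol: within the allowance; taken as it is, the barrier at B3LYP-D3(BJ)/def2-SVP misses that at B3LYP-D3(BJ)/def2-TZVP by 4.1 kcal/mol; this step is itself among the 77 steps counted.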